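A: Which bonds change in this step? `[CoH:1]<-1(<-[C-]#[O+])(<-[C-:4]#[O+])(<-[C-]#[O+])<-[CH2:5]=[CH:3]1CNc1nc(N)c(s1)C(=O)c1ccc(Cl)cc1>>[Co:1](<-[C-]#[O+])(<-[C-:4]#[O+])(<-[C-]#[O+])[C@@H:3](CNc1nc(c(C(=O)c2ccc(cc2)Cl)s1)N)[CH3:5]`
B: C5-H1 forms, and Co1-H1 and Co1-C5 pass into an agostic contact.
A: What kind of step is that?
B: The change drawn is an insertion of an alkene into a cobalt-hydrogen bond that gives the branched alkyl.
A: What sits on the metal?
B: In the starting complex Co1 bears three carbon monoxide ligands. Co1 also carries H1 and the alkene of C3 and C5. C3 bears the side chain, which ends in a thiazole with an amino group and a chlorobenzoyl group.
A: How do I read the metal contacts in the drawing?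
B: Arrows mark ligand atoms that lend electrons to the metal, and neighbouring carbons with arrows are held side-on as one unit. After the step, C3 is bonded to Co1 and bears the same side chain, and C5 and H1 belong to a methyl group on C3.
A: Good, on to the shape.
B: Behind both energies and geometries stands OrbMol v2, a neural network potential; OrbMol v2 imitates ωB97M-V/def2-TZVPD, and a small network trained at that level on like steps corrected energies and geometries alike.
A: Does the alkene begin in line with the bond it enters?
B: The alkene starts turned across the bond from Co1 to H1 and must line up on the way.
A: Does a carbon monoxide ligand change its place?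
B: On Co1, C4 starts opposite H1, and at the end it stands beside H1.
A: How do the lengths run?
B: Co1-H1 is 1.47 Å before the step, 1.50 Å in the transition structure and 1.76 Å after the step. Co1-C5 passes from 2.07 Å through 2.12 Å in the transition state to 2.21 Å. C5-H1 moves from 1.65 Å at the transition state to 1.16 Å after the step. C3-C5 moves from 1.39 Å through 1.40 Å at the transition state to 1.50 Å.
A: And the other contacts of the metal?
B: Co1-C3 runs from 2.07 Å at the transition state to 1.96 Å after the step. Before the step Co1-C4 is 1.84 Å, at the saddle point 1.79 Å, after the step 1.77 Å.
A: What is the angle at the metal?
B: The angle C3-Co1-H1 is 88° in the transition structure.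
A: Does the last drawing give every contact of H1 and C5?
B: At the end H1 and C5 are held by Co1 in an agostic contact, which the drawing leaves out.
A: Which spin state applies?
B: All three points were calculated as singlets.
A: Then the energies?
B: Gas-phase electronic energy is meant, counted from the starting minimum. The path passes over a saddle point 9.3 kcal/mol above the start.
A: From how many conformers?
B: The path was traced from one initial conformer.
A: Where does it finish?
B: The end lies 1.0 kcal/mol above the start. From there the step faces a return barrier of 8.3 kcal/mol.
A: What must I keep in mind when reading those energies?
B: Electronic energies include no zero-point energy, and a hydrogen moves in this step.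
A: How far did the search reach?
B: One arrangement of the ligands was computed. No other reactive group of the molecule was examined. Which carbon ends on cobalt was set by the drawing and not found by the calculation.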